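Student: Which bonds have to be made and broken in `COc1ccc(/[N:1]=[CH:9]/[O:6][C:3](C)=O)cc1>>COc1ccc([N:1]([CH:9]=[O:6])[C:3](C)=O)cc1`: is it N1-C3 that forms and O6-C3 that breaks?

Tutor: Yes, those are the two. The step drawn here, read from left to right, is a Mumm rearrangement. N1-C3 is the new bond, O6-C3 is lost, and C3 passes from O6 to N1. On the left stands an isoimide. N1 is bonded to a benzene ring with a methoxy group para to it, and a double bond joins N1 to C9. C9 bears one hydrogen and a single bond to O6, and O6 is bonded in turn to C3. C3 is the carbonyl carbon of an acetyl group, bearing a methyl group and a doubly bonded oxygen of its own. N1, C9, O6 and C3 make up a chain of four atoms, and the new bond joins the two ends of that chain. On the right stands an imide. N1 has three single bonds here, to the ring, to C9 and to C3, and it carries a formyl group and an acetyl group. C9-N1 drops to a single bond. C9-O6 rises to a double bond, and O6, the bridge between C9 and C3 on the left, is the formyl oxygen on the right.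

The two levels differ in how the energy is computed, not in the structures: the geometries are those of B3LYP-D3(BJ)/def2-SVP; reaction energies are differences between the reactant and the product, each at its lowest located minimum; the comparison is of electronic energies in the gas phase. This step's reaction energy reads -15.9 kcal/mol at B3LYP/def2-SVP and -18.3 kcal/mol at B3LYP-D3(BJ)/def2-SVP; that is a shift of -2.4 kcal/mol. Over 147 counted steps of this class, the median shift is -2.5 kcal/mol, with eight of ten between -3.3 kcal/mol and -1.1 kcal/mol; this step is among those counted and lies inside that span. As to a further step of the class, the class's rule gives that step's reaction energy at B3LYP-D3(BJ)/def2-SVP as the one at B3LYP/def2-SVP less 2.5 kcal/mol, with a margin of 1.4 kcal/mol (how far that span reaches from its median); it is the shift's spread that the margin measures: how near either level comes to the true value is another matter. Worked on this step, -15.9 kcal/mol less 2.5 kcal/mol makes -18.4 kcal/mol; the value computed at B3LYP-D3(BJ)/def2-SVP is -18.3 kcal/mol, 0.1 kcal/mol away, inside the margin.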